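Picture what the forecaster had on the desk: the drawn structures, the list of bonds that change, and the question. What did it lack? Every number of the calculation.

You can read the structures yourself. The reactant is `N[C:2](O)([CH:6]=O)[C:7](O)=[O:5]`, and the product is `N/[C:2](O)=[C:7](\O)[O:5][CH:6]=O`. In the reactant the formyl carbon C6 is bonded to C2, which also bears an amino group, a hydroxyl group and the acid carbon C7. O5 is the doubly bonded oxygen on C7. Between the two pictures C2-C6 breaks and C6-O5 forms. C2-C7 rises to a double bond, and C7-O5 drops to a single bond. Which atoms make up the ring at the saddle point? C2, C7, O5 and C6, four in all.

How did the forecaster argue from there? The forecaster reasoned that a carbon group shifting within a ring of four atoms would find poor orbital overlap, so it expected a costly climb. It thought that a formyl carbon should accept a bond from O5 while its bond to C2 weakens. It also expected the amino and hydroxyl groups to steady positive character growing on C2. The forecaster judged that these helps would trim the barrier without removing the handicap of the small ring. For the geometry, it expected the breaking bond to be stretched beyond an ordinary single bond, and it expected the forming bond to be the tighter of the two yet still open. The forecaster pictured two partial bonds of like strength, so it guessed a central transition state.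

Now the saddle point itself. The calculation gives lengths of 1.77 Å for C6-O5 and 2.17 Å for C2-C6 at the transition state. Before you hear how much bonding sits in those distances, one convention: by bond order is meant the Wiberg bond order in the IAO basis, by charge the IAO charge, at B3LYP-D3(BJ)/def2-SVP on the data set's geometries. The calculation gives a C6-O5 bond order of 0.47 at the transition state and a C2-C6 bond order of 0.32. On how far each has come: C6-O5 stands at 44% of its change in bond order, and C2-C6 stands at 67% of its change in bond order. The two bonds that stay in the ring show a C2-C7 bond order of 1.20 and a C7-O5 bond order of 1.26. And the average? On average the two forming and breaking bonds stand at 56% of their change in bond order.

How high is the climb? For the energies, the level is B3LYP-D3/TZVP in the gas phase and the energies are given in electronic energy, unless something else is named; a barrier is counted from the reactant as the data set optimised it on its own. The energies are the RGD1 data set's own, at B3LYP-D3/TZVP; the set assigned the saddle point to this reaction with a trained classifier and reports no path followed from it at a DFT level; bond orders and charges are ours, at B3LYP-D3(BJ)/def2-SVP on the data set's geometries. The calculation gives a barrier of 56.5 kcal/mol in electronic energy at B3LYP-D3/TZVP in the gas phase (above the reactant as the data set optimised it on its own). Between the two sides it gives a reaction energy of 16.4 kcal/mol in electronic energy at B3LYP-D3/TZVP in the gas phase (between the molecules of the two sides, each as the data set optimised it on its own). For the way back it gives a reverse barrier of 40.0 kcal/mol in electronic energy at B3LYP-D3/TZVP in the gas phase (above the product as the data set optimised it on its own).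

Take the guesses one at a time. On the forming bond: the blind forecast of 1.85 Å for C6-O5 at the transition state came out 0.08 Å too long, which counts as a hit. On the breaking bond: the forecast of 2.05 Å for C2-C6 came out 0.12 Å too short, which counts as a hit. On the look of the saddle point: the blind forecast that the transition state would be central holds: the transition state is central. On the height: the blind forecast of 43.0 kcal/mol for the barrier in electronic energy at B3LYP-D3/TZVP in the gas phase (above the reactant as the data set optimised it on its own) came out 13.5 kcal/mol too low.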